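`O=[N+]([O-])c1cccc([C:7]#[N+:1][O-:6])c1.O=C[C:5](Cl)=[CH2:2]`

Can you walk me along this reaction, from the two separate molecules to the new ring?

Gladly, and we will take it slowly. Start with the ring of five atoms in which the bonds change: C7, N1 and O6 come from one molecule, C5 and C2 from the other. Here is the reaction as drawn, with those labels on the atoms: `O=[N+]([O-])c1cccc([C:7]#[N+:1][O-:6])c1.O=C[C:5](Cl)=[CH2:2]>>O=C[C@@:5]1(Cl)[C:7](c2cccc([N+](=O)[O-])c2)=[N:1][O:6][CH2:2]1`. The step drawn here, read from left to right, is a 1,3-dipolar cycloaddition of a nitrile oxide to an alkene.

Read the left side atom by atom. C7 carries a benzene ring with a nitro group in the meta position. C7 is drawn triple-bonded to N1, which bears a formal plus charge, and N1 is joined to O6, which bears a formal minus charge. In the other molecule, C5 carries a chlorine atom and a formyl group and is drawn double-bonded to C2, a methylene end.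

Now read the right side. C7 is joined to C5 and O6 is joined to C2: those are the two new bonds. C5-C2 drops to a single bond, and C7-N1 is drawn double there. Walk round the new ring and you pass C5, C7, N1, O6 and C2, then arrive back at C5. The chlorine atom and the formyl group stay on C5, and the benzene ring stays on C7.

Two conventions hold from here on. Unless something else is named, barriers are counted from the complex of the two partners and given in electronic energy, in the gas phase, at B3LYP-D3(BJ)/def2-SVP. The bond orders are of Wiberg's kind, in the IAO basis.

Let us follow the path, and keep our eyes on the atom pairs C7-C5 and O6-C2: once 25% of the stretch of the path in which the bonds change lies behind, the electronic energy at B3LYP-D3(BJ)/def2-SVP in the gas phase has come to 13.7 kcal/mol above the complex of the two partners; C7-C5 measures 2.43 Å (bond order 0.12), O6-C2 measures 2.20 Å (0.20).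

Where does the transition state lie? The transition state is reached at 40% of the stretch of the path in which the bonds change.

How high is it? The calculation gives a barrier of 16.0 kcal/mol in electronic energy above the complex of the two partners at B3LYP-D3(BJ)/def2-SVP in the gas phase. Beside it stands a barrier of 17.2 kcal/mol in electronic energy above the complex of the two partners at ωB97M-V/def2-TZVP//B3LYP-D3(BJ)/def2-SVP in the gas phase. The shape there is s-cis: the oxygen of the carbonyl group on C5 stands on the same side of its bond to C5 as the double bond C5-C2.

How far have the two forming bonds come at the transition state? At the transition state the two forming bonds stand, on average, at 32% of their change in bond order; under 40% counts as early and over 60% as late, so it is early; the per cent of the stretch measures something else, the place on the way. Along the path the bonds change in one stage.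

Then look once again at C7-C5 and O6-C2: once 75% of the stretch of the path in which the bonds change lies behind, the electronic energy at B3LYP-D3(BJ)/def2-SVP in the gas phase has come to 1.0 kcal/mol below the complex of the two partners; C7-C5 measures 1.87 Å (bond order 0.69), O6-C2 measures 1.72 Å (0.74).

At 75% of that stretch the path is not yet at its end: the energy there lies 31.4 kcal/mol above the minimum at the product end of the path. The calculation puts the whole step at a reaction energy that comes to -32.4 kcal/mol in electronic energy between the minima at the two ends of the path at B3LYP-D3(BJ)/def2-SVP in the gas phase. B3LYP-D3(BJ)/def2-SVP puts this step's reaction energy too high: on the same geometries ωB97M-V/def2-TZVP gives -40.2 kcal/mol.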